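How far along its path does the saddle point of this step lie, and where does it stand among steps of its own class?

Begin with the bonds that have to be made and broken: in `C/[N:3]=[C:8](\C)[O:1][c:5]1ccc(C(F)F)cc1>>C[N:3]([C:8](C)=[O:1])[c:5]1ccc(C(F)F)cc1`, the bond to be made is C5-N3 and the bond to be broken is C5-O1.

The step drawn here, read from left to right, is a Chapman rearrangement.

Now read the two molecules one at a time. On the left stands an aryl imidate. Its central carbon, C8, carries a methyl group, the oxygen O1 by a single bond and the nitrogen N3 by a double bond. N3 carries a methyl group of its own. O1 is joined on its other side to C5, a carbon of a benzene ring, so the oxygen stands between C8 and the ring.

On the right stands an amide. C8 still carries its methyl group, but O1 is now a carbonyl oxygen on C8, and N3 is joined to C8 by a single bond. N3 has three carbon neighbours: its methyl group, C8 and C5. O1 has C8 as its one neighbour.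

Follow the ring through the step. The atoms O1, C8 and N3 form a chain on both sides, and the aryl group moves from one end of that chain to the other, from O1 to N3. Inside the chain, O1-C8 rises to a double bond and C8-N3 drops to a single bond. Nothing enters and nothing leaves: one molecule goes in, and one isomer of it comes out.

Now for what sits at the reacting atoms as drawn. N3 bears a methyl group and C8 bears a methyl group. C5 belongs to the ring, and the ring carbon para to C5 bears a difluoromethyl group. The other four ring carbons carry hydrogen, on both sides of the arrow.

How far have these bonds come at the saddle point, and how does this step compare with its class?

Counted from the minimum at the reactant end of the path, the energies are electronic, at B3LYP-D3(BJ)/def2-SVP in the gas phase; how far a bond has come is measured by the share made of its change in Wiberg bond order from end to end of the path. The step has a barrier of 38.7 kcal/mol and a reaction energy of -18.8 kcal/mol. The saddle point in numbers: C5-N3 1.80 Å (bond order 0.53) and C5-O1 1.67 Å (bond order 0.60). There the two forming and breaking bonds have come 45% of their way on the mean; in its class, 126 steps computed alike, the median is 46% and eight of ten lie between 45% and 47%: this step lies at the lower edge of that span, within a point of its end. Of these steps the half with a reaction energy of -18.7 kcal/mol or under has its saddle points at a median of 46%, the other half at 46%: within a point of each other: in this class the two halves do not part; this step is of the more downhill half. Its class beside two others computed alike, in the order of their median reaction energies; each gives that median and the median of how far the bonds have come at the saddle points: a 1,5-electrocyclisation of a C-vinyl nitrile ylide, 66 steps: -42.9 kcal/mol, 25%; this step's class, 126 steps: -18.7 kcal/mol, 46%; an uncatalysed transfer of two hydrogens from an alcohol to a carbonyl group, 93 steps: +5.8 kcal/mol, 51%. On a next step of this step's class allow for one point to either side of the class's median: eight of ten or more of its steps lie within that.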